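A: The drawing is `C[CH2:9][C@@H:5](CCC#N)[N+:2](C)(C)[O-:7]>>C/[CH:9]=[CH:5]/CCC#N.C[N:2](C)[OH:7]`. The forecaster thought straight away that the oxide oxygen O7 would reach back for H9.

B: As drawn, from left to right, this step is a Cope elimination. What can be read off the drawing itself?

A: N2 carries a positive formal charge and O7 a negative one. C5 bears N2, and C9, its neighbour, carries H9. H9-O7 forms, H9-C9 breaks and C5-N2 breaks, while C9-C5 rises to a double bond. Two saturated carbons separate C5 from the cyano group.

B: How was the step pictured from that?

A: The forecaster reasoned that H9 would transfer as C5-N2 let go. It expected both products to emerge together, with no charged intermediate between them.

B: And the bonds at the saddle point?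

A: The forecaster expected H9 to sit roughly midway between C9 and O7. It thought that H9-O7 would be stretched a little beyond its product length. C5-N2 should be noticeably stretched but unbroken. The forecaster reasoned that the nitrogen would depart only as the proton transfer built double-bond character.

B: What overall look did that suggest for the transition state?

A: The forecaster concluded that the transition state would be central.

B: And the height of the barrier?

A: The forecaster argued that O7 would be a strong enough base and that the transfer would be well organised. It thought that the groups present would matter only a little. C5 should help the nitrogen leave, and the cyano group should pull only weakly. From these points the forecaster inferred a figure for the barrier.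

B: Now the calculation. What does the saddle point look like?

A: The optimised structure has a single imaginary frequency of 963i cm-1, and the path runs in one stage. Of the stretching of the three forming and breaking bonds in the imaginary mode, H9-O7 makes up 54%, and of the stretching of the three forming and breaking bonds in the imaginary mode, H9-C9 makes up 46%. Of the stretching of the three forming and breaking bonds in the imaginary mode, C5-N2 makes up 1%.

B: Where does H9 stand? Take the carbon end.

A: The calculation starts from H9-C9 at 1.10 Å at the reactant end of the path and arrives at H9-C9 at 1.31 Å at the transition state.

B: And on the oxygen side?

A: The saddle point has H9-O7 at 1.29 Å; the forecast of 1.25 Å for H9-O7 came out 0.04 Å too short, which counts as a hit. Then comes H9-O7 at 0.97 Å at the product end of the path.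

B: What of the bond to nitrogen?

A: The computed path opens with C5-N2 at 1.56 Å at the reactant end of the path and reaches C5-N2 at 2.13 Å at the transition state. The forecast of 2.05 Å for C5-N2 came out 0.08 Å too short, which counts as a hit.

B: What about the bonding itself?

A: Bond orders are Wiberg bond orders in the IAO basis and charges are IAO charges, at B3LYP-D3(BJ)/def2-SVP. The saddle point shows an H9-O7 bond order of 0.40 at the transition state and an H9-C9 bond order of 0.49. Beside these stand a C5-N2 bond order of 0.38 and a C9-C5 bond order of 1.33. The bond order of H9-C9 at the transition state, 0.49, is larger than that of C5-N2, 0.38. Along the path H9-C9 and H9-O7 change together, and at the transition state, H9-C9 and H9-O7 are about equally far along.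

B: Do the charges add anything? Go atom by atom.

A: The oxygen shows -0.71 e on O7 at the reactant end of the path and -0.49 e on O7 at the transition state. The migrating hydrogen shows 0.15 e on H9 at the reactant end of the path and 0.24 e on H9 at the transition state. The nitrogen shows 0.28 e on N2 at the reactant end of the path and 0.11 e on N2 at the transition state.

B: How far has each bond come at the saddle point?

A: H9-O7 stands at 47% of its change in bond order, and H9-C9 stands at 48% of its change in bond order. C5-N2 stands at 57% of its change in bond order. On average the three forming and breaking bonds stand at 51% of their change in bond order. The blind forecast that the transition state would be central holds: the saddle point is central.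

B: That leaves the energy. What is the balance of the whole step?

A: Energies are given in electronic energy at M06-2X/def2-TZVP//B3LYP-D3(BJ)/def2-SVP in the gas phase and a barrier is counted from the reactant at its lowest located minimum, unless something else is named. For the overall step the calculation sets a reaction energy that comes to 5.1 kcal/mol between the separate, relaxed molecules of the two sides, in electronic energy at M06-2X/def2-TZVP//B3LYP-D3(BJ)/def2-SVP in the gas phase.

B: And how high is the saddle point?

A: The climb comes out as a 28.7 kcal/mol barrier above the reactant at its lowest located minimum, in electronic energy at M06-2X/def2-TZVP//B3LYP-D3(BJ)/def2-SVP in the gas phase. The blind forecast of 27.0 kcal/mol for the barrier in electronic energy above the reactant at its lowest located minimum at M06-2X/def2-TZVP//B3LYP-D3(BJ)/def2-SVP in the gas phase came out 1.7 kcal/mol too low, which counts as a hit.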